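`C1CC1[C:3]#[N+:2][O-:1].C/[CH:6]=[CH:7]/C=O`

Let's start with what sits on the reacting atoms. C3 carries a cyclopropyl ring and is triply bonded to N2, and N2 carries O1. In the other partner, C6 carries a methyl group and C7 carries the aldehyde group, with a double bond between C6 and C7. We write the step on the board as `C1CC1[C:3]#[N+:2][O-:1].C/[CH:6]=[CH:7]/C=O>>C[C@H:6]1[C:3](C2CC2)=[N:2][O:1][C@@H:7]1C=O`.

The step drawn here, read from left to right, is a 1,3-dipolar cycloaddition of a nitrile oxide to an alkene.

Reading the two sides, the new bonds are C3-C6 and O1-C7. C3-N2 drops to a double bond and C6-C7 drops to a single bond. The product holds a ring of five atoms: C3, N2, O1, C7 and C6.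

What would one expect from these structures? The forecaster reasoned that the aldehyde on C7 should help the addition, while the methyl on C6 should add cost at the forming C3-C6 bond. The forecaster thought the cyclopropyl group should be a mild help. The forecaster guessed a figure for the barrier from these points. The forecaster expected a strongly exothermic step, and it reasoned that the lost conjugation of the aldehyde and the new ring should give some of that back.

Before any energy goes on the board, we fix a convention: unless something else is named, an energy here is an electronic energy at ωB97M-V/def2-TZVP on geometries from B3LYP-D3(BJ)/def2-SVP in the gas phase, and a barrier is counted from the separated molecules.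

For the climb to the saddle point, the calculation gives a barrier of 11.9 kcal/mol in electronic energy above the separated molecules at ωB97M-V/def2-TZVP//B3LYP-D3(BJ)/def2-SVP in the gas phase. The blind forecast of 16.0 kcal/mol for the barrier in electronic energy above the separated molecules at ωB97M-V/def2-TZVP//B3LYP-D3(BJ)/def2-SVP in the gas phase was 4.1 kcal/mol too high.

Now we take the corrections one at a time. The opening stop is a barrier of 13.2 kcal/mol in electronic energy with zero-point energy above the separated molecules at ωB97M-V/def2-TZVP//B3LYP-D3(BJ)/def2-SVP in the gas phase. The next stop is a barrier of 12.5 kcal/mol in enthalpy above the separated molecules at ωB97M-V/def2-TZVP//B3LYP-D3(BJ)/def2-SVP in the gas phase. The stop after that is a barrier of 26.1 kcal/mol in free energy (harmonic, 1 atm) above the separated molecules at ωB97M-V/def2-TZVP//B3LYP-D3(BJ)/def2-SVP in the gas phase.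

The free energy of activation is the free energy of the saddle point minus that of the starting point, and it is the quantity that enters a rate expression.

The soft vibrations get their own treatment in a barrier of 26.6 kcal/mol in free energy (low modes after Grimme, 1 atm) above the separated molecules at ωB97M-V/def2-TZVP//B3LYP-D3(BJ)/def2-SVP in the gas phase. The standard state is the remaining choice, and with it we write a barrier of 24.7 kcal/mol in free energy (low modes after Grimme, 1 M) above the separated molecules at ωB97M-V/def2-TZVP//B3LYP-D3(BJ)/def2-SVP in the gas phase.

Where does the count begin? On a second line of the board we write a barrier of 17.3 kcal/mol in electronic energy above the complex of the two partners at ωB97M-V/def2-TZVP//B3LYP-D3(BJ)/def2-SVP in the gas phase. The same line also carries a barrier of 19.4 kcal/mol in free energy (low modes after Grimme, 1 M) above the complex of the two partners at ωB97M-V/def2-TZVP//B3LYP-D3(BJ)/def2-SVP in the gas phase.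

Now, where does the step lead? The calculation closes the path with a -39.2 kcal/mol reaction energy in electronic energy between the minima at the two ends of the path at ωB97M-V/def2-TZVP//B3LYP-D3(BJ)/def2-SVP in the gas phase. Beside it stands a -29.0 kcal/mol reaction energy in electronic energy between the minima at the two ends of the path at B3LYP-D3(BJ)/def2-SVP in the gas phase. The third entry is a -45.0 kcal/mol reaction energy in electronic energy between the separate, relaxed molecules of the two sides at ωB97M-V/def2-TZVP//B3LYP-D3(BJ)/def2-SVP in the gas phase. The blind forecast of -44.0 kcal/mol for the reaction energy in electronic energy between the separate, relaxed molecules of the two sides at ωB97M-V/def2-TZVP//B3LYP-D3(BJ)/def2-SVP in the gas phase was 1.0 kcal/mol too high, which counts as a hit.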